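In `C[C:4](=[CH2:6])[C:7](C)=[N+:5]=[N-:9]>>C[C:4]1=[C:7](C)[N:5]=[N:9][CH2:6]1` one bond has to be made, C6-N9, and none has to be broken. The step drawn here, read from left to right, is a 1,5-electrocyclisation of a vinyldiazo compound to a 3H-pyrazole. The reactant is an open chain of five heavy atoms: the methylene end C6 is double-bonded to C4, C4 carries a methyl group and is singly bonded to C7, and C7 carries the second methyl group and is double-bonded to N5. N5 bears the formal positive charge and N9, the terminal atom, the formal negative charge. The new C6-N9 bond joins the two ends of the chain and closes a five-membered ring. In the same step, C4-C7 rises to a double bond, C6-C4 drops to a single bond, and C7-N5 drops to a single bond. In the product, C6 is a ring methylene between C4 and N9, and N5 and N9 carry no formal charge. Measured from the reactant at its lowest located minimum, the two barriers share one level, B3LYP-D3(BJ)/def2-SVP in the gas phase, which also gave geometries and harmonic frequencies; in this class one molecule passes through the saddle point. Vibrations keep half a quantum each even at absolute zero: the zero-point energy; its change on the way to the saddle point goes into the barrier. This step's barrier: 25.7 kcal/mol in electronic energy, 24.5 kcal/mol with zero-point energy; the correction is -1.2 kcal/mol. 74 steps of the class are counted: their median correction is -1.0 kcal/mol, and four of five run from -1.2 kcal/mol to -0.8 kcal/mol; this step's correction lies at the lower end of that range. On a further step of the class take 1.0 kcal/mol off the electronic barrier and keep a margin of 0.2 kcal/mol: that held in at least four of five counted steps. On this step the rule predicts 24.7 kcal/mol, the calculation finds 24.5 kcal/mol, 0.2 kcal/mol away, inside the margin.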